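`COC(=O)[CH:3]=[N+:5]=[N-:2].CCN(C)[C:6]#[N:1]>>CCN(C)[C:6]1=[N:1][N:2]=[N:5][C@@H:3]1C(=O)OC` is the methoxycarbonyl member, `[CH2:3]=[N+:5]=[N-:2].CCN(C)[C:6]#[N:1]>>CCN(C)[C:6]1=[N:1][N:2]=[N:5][CH2:3]1` the hydrogen member. Taken from left to right as drawn, each of the two reactions is a 1,3-dipolar cycloaddition of a diazo compound to a cyano group.

One group separates the two: on C3 the methoxycarbonyl member carries a methoxycarbonyl group where the hydrogen member carries a second hydrogen atom. The left-hand side of each reaction holds two molecules. One is the diazo compound, a chain of C3, N5 and N2 with a double bond C3-N5 and a double bond N5-N2, a positive formal charge on N5 and a negative one on N2. The other, the same molecule in both members, is a cyano compound: C6 is triply bonded to N1 and singly bonded to an amino nitrogen that bears an ethyl and a methyl group. The right-hand side holds one molecule, a ring of five atoms running C3, C6, N1, N2, N5, with neither of those formal charges. Two bonds are new there: C3-C6 and N2-N1. No bond between the labelled atoms is gone altogether: C3-N5 drops to a single bond, and C6-N1, triple on the left-hand side, is double on the right-hand side. The changed group stands directly on C3, an atom whose bonds change, on both sides: at the carbon end of the diazo compound on the left, at the ring carbon joined to C6 and N5 on the right.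

The four reaction energies are electronic energies, computed at B3LYP-D3(BJ)/def2-SVP; for both members the reaction energy is taken between the separate, relaxed molecules of the two sides, right-hand side less left-hand side; the same structures, those optimised in the gas phase, are used in both media; a difference of 1.0 kcal/mol or less is too close to call; above that, the lower reaction energy is the more negative or less positive one. In the gas phase the methoxycarbonyl member shows a reaction energy of -16.9 kcal/mol, the hydrogen member one of -24.5 kcal/mol; the difference comes to 7.6 kcal/mol, and the lower value belongs to the hydrogen member. In a conductor-like polarizable continuum model of acetonitrile, -17.8 kcal/mol is computed as the reaction energy of the methoxycarbonyl member, -27.0 kcal/mol as that of the hydrogen member; the two differ by 9.2 kcal/mol, with the hydrogen member the lower. The hydrogen member's reaction energy less the methoxycarbonyl member's equals the energy of an exchange on paper, in which the hydrogen member's reaction runs forwards and the methoxycarbonyl member's backwards. The shifts from the gas phase to the conductor-like model of acetonitrile are -0.9 kcal/mol (the methoxycarbonyl member) and -2.5 kcal/mol (the hydrogen member); the difference reads -7.6 kcal/mol in the gas phase and -9.2 kcal/mol in the conductor-like model of acetonitrile and so changes by 1.6 kcal/mol. For 50 counted pairs from 40 reactions of the class, signs aside, the median is 1.5 kcal/mol for a reaction energy's shift and 1.0 kcal/mol for a difference's change, and 2.4 kcal/mol bounds the change in eight pairs out of ten; ranking is possible in the gas phase for 41 pairs: in the conductor-like model of acetonitrile the ranking comes out the same in 29, opposite in 1, too close to call in 11; this pair is one of the pairs counted for the class. In the case of one more pair from this class, carry the difference in the gas phase over unchanged; eight times out of ten the difference in the conductor-like model of acetonitrile lies within 2.4 kcal/mol of that; of the 41 ranked pairs the ranking survives in 29; a difference changes by 1.0 kcal/mol in the median, a reaction energy on its own shifts by 1.5 kcal/mol: more, though not twice as much; the 2.4 kcal/mol reflects how the differences scatter, not how accurate the continuum model is. The rule, applied to this pair, misses by 1.6 kcal/mol, within the 2.4 kcal/mol allowed; and the hydrogen member keeps the lower reaction energy from the gas phase to the conductor-like model of acetonitrile.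

How often such an estimate holds was counted on some computed cases of the class; for further cases it may hold less often.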